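The bromo member, drawn with its labels, is `Br[c:4]1o[cH:3][cH:9][cH:2]1.Fc1cc(F)cc([CH:8]=[O:6])c1>>Fc1cc(F)cc([C@@H:8]2[C@H:3]3O[C@:4](Br)([CH:2]=[CH:9]3)[O:6]2)c1`. In its furan, `Br[c:4]1[cH:2][cH:9][cH:3]o1`, the bromine sits on C4, one of the two carbons bonded to the ring oxygen. The other such carbon, C3, carries only hydrogen. C4 is also bonded to C2, and C3 to C9. In the aldehyde, `Fc1cc(F)cc([CH:8]=[O:6])c1`, C8 carries hydrogen, O6 and a benzene ring with two fluorine atoms.

Which bonds change? C3-C8 forms and C4-O6 forms. The two new bonds join the aldehyde across the furan, and the ring oxygen ends up as a bridge between C3 and C4, as in `Fc1cc(F)cc([C@H:8]2[O:6][C@@:4]3(Br)[CH:2]=[CH:9][C@@H:3]2O3)c1`. C9-C2 gains double-bond character, while C3-C9, C2-C4 and C8-O6 each drop to a single bond. At the transition state of each member, the reacting atoms form a ring of six atoms.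

What differs from member to member? Only the group on C4, the carbon that takes up O6. The other three furans are `CC[c:4]1[cH:2][cH:9][cH:3]o1`, `CO[c:4]1[cH:2][cH:9][cH:3]o1` and `CS[c:4]1[cH:2][cH:9][cH:3]o1`. As drawn, the methoxy and methylthio members attach a methyl-bearing oxygen or sulfur atom to C4. The ethyl member attaches a carbon, and the bromo member a single halogen atom. The varied group stands directly on a reacting atom in all four.

What should such a group do to the barrier? The forecaster reasoned that the furan would be the electron-rich component and that C3-C8 would run ahead of C4-O6. That should leave partial positive character on C4 itself. A group able to donate a lone pair into that centre should lower the barrier strongly. A weak donor should help a little, and an inductively withdrawing group should hurt. The forecaster judged that the oxygen lone pair of methoxy would stabilise C4 best. The forecaster thought that sulfur would do the same kind of thing less effectively, given its poorer overlap with the carbon framework. The ethyl group was thought to donate only weakly. The forecaster argued that the bromo group would withdraw inductively and would give poor lone-pair help. The forecaster expected that the barriers would rise from the methoxy member through the methylthio and ethyl members to the bromo member.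

Now to the calculation: what follows is electronic energy at ωB97M-V/def2-TZVP on geometries from B3LYP-D3(BJ)/def2-SVP in the gas phase, with each barrier counted from the separated molecules, wherever nothing else is named.

How high are the four barriers? On that question, the blind forecast that the barriers would rise in the order the methoxy member, the methylthio member, the ethyl member and the bromo member holds as far as the calculation tells them apart: in rising order of the barrier in electronic energy above the separated molecules at ωB97M-V/def2-TZVP//B3LYP-D3(BJ)/def2-SVP in the gas phase: the methoxy member, 13.1 kcal/mol; the methylthio member, 19.2 kcal/mol, and the ethyl member, 19.8 kcal/mol, about the same; the bromo member, 23.1 kcal/mol. The spread amounts to a range of 10.0 kcal/mol between the lowest and the highest value of the barrier in electronic energy above the separated molecules at ωB97M-V/def2-TZVP//B3LYP-D3(BJ)/def2-SVP in the gas phase in the series. Beside it stands a range of 10.9 kcal/mol between the lowest and the highest value of the barrier in electronic energy above the separated molecules at B3LYP-D3(BJ)/def2-SVP in the gas phase in the series.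

What else changes from member to member? The first quantity to look at is the energy of the whole reaction. In rising order of the reaction energy in electronic energy between the separate, relaxed molecules of the two sides at ωB97M-V/def2-TZVP//B3LYP-D3(BJ)/def2-SVP in the gas phase: the methoxy member, -5.1 kcal/mol; the ethyl member, 0.0 kcal/mol; the bromo member, 1.3 kcal/mol, and the methylthio member, 1.7 kcal/mol, about the same.

Does the reaction energy go along with the barrier here?

Among the four members, in every pair that differs in both, the lower barrier in electronic energy above the separated molecules at ωB97M-V/def2-TZVP//B3LYP-D3(BJ)/def2-SVP in the gas phase goes with the lower reaction energy between the separate, relaxed molecules of the two sides; in one further pair the barrier differs though the reaction energy does not.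

Next come the two new bonds, each at its transition state distance. In rising order of the length of C3-C8 at the transition state: the methylthio member, 1.77 Å; the methoxy member, 1.82 Å; the bromo member, 1.86 Å, and the ethyl member, 1.87 Å, about the same.

Does the C3-C8 distance go along with the barrier?

Among the four members, in three of the four pairs that differ in both, the lower barrier in electronic energy above the separated molecules at ωB97M-V/def2-TZVP//B3LYP-D3(BJ)/def2-SVP in the gas phase goes with the shorter C3-C8 distance at the transition state, in the other one with the longer; in one further pair the barrier differs though that distance does not.

The distance to ask about next is C4-O6. In rising order of the length of C4-O6 at the transition state: the bromo member, 1.98 Å, and the ethyl member, 1.98 Å, about the same; the methylthio member, 2.05 Å; the methoxy member, 2.10 Å.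

Does the C4-O6 distance go along with the barrier?

Among the four members, in every pair that differs in both, the lower barrier in electronic energy above the separated molecules at ωB97M-V/def2-TZVP//B3LYP-D3(BJ)/def2-SVP in the gas phase goes with the longer C4-O6 distance at the transition state; in one further pair the barrier differs though that distance does not.

Now the bond orders, where bond orders are Wiberg bond orders in the IAO basis, at B3LYP-D3(BJ)/def2-SVP. How far has each new bond come at the saddle point? For the carbon-oxygen bond, in rising order of the share of its change in bond order that C4-O6 has made at the transition state: the methoxy member, 32%; the methylthio member, 39%, and the bromo member, 42%, and the ethyl member, 43%, about the same. For the carbon-carbon bond, C3-C8 stands at 65% of its change in bond order at the transition state of the bromo member, and C3-C8 stands at 64% of its change in bond order at the transition state of the ethyl member. In the remaining pair, C3-C8 stands at 68% of its change in bond order at the transition state of the methoxy member, and C3-C8 stands at 73% of its change in bond order at the transition state of the methylthio member. As for the place of the saddle point along the path, the transition state is central in all four members.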